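`Cl[C:2]#[N+:8][N-:6]c1ccccc1.CN(C)[CH:9]=[CH2:3]`

Two bonds have to be made in this case, C2-C9 and N6-C3, and the drawing shows no atom losing a neighbour. The reaction as drawn is `Cl[C:2]#[N+:8][N-:6]c1ccccc1.CN(C)[CH:9]=[CH2:3]>>CN(C)[C@H:9]1[C:2](Cl)=[N:8][N:6](c2ccccc2)[CH2:3]1`. The step drawn here, read from left to right, is a 1,3-dipolar cycloaddition of a nitrile imine to an alkene.

On the left, one partner is an open chain of atoms: C2 carries the chlorine and is joined by a triple bond to N8, which bears a formal positive charge, and N8 is joined to N6, which bears a formal negative charge and carries the phenyl ring. In the other partner, C9 carries the dimethylamino group and is joined by a double bond to C3, a methylene end. On the right, C2 is bonded to C9 and N6 to C3, so a five-membered ring closes, made up of C2, N8, N6, C3 and C9. Read along that ring, C2 lies between N8 and C9, and N6 lies between N8 and C3. C2 keeps the chlorine, C9 keeps the dimethylamino group and N6 keeps the phenyl ring, and the drawing on the right carries no formal charges. C9-C3 drops to a single bond, and C2 is double-bonded to N8 on the right. N8-N6 is drawn as a single bond on both sides.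

This discussion stays with that one path and with the atoms just named. Energies and distances have to come from the calculation. Here the level is B3LYP-D3(BJ)/def2-SVP in the gas phase, energies are told in electronic energy and a barrier is measured from the complex of the two partners, save where something else is named. The bond orders are of Wiberg's kind, in the IAO basis and the charges are IAO charges.

How far apart do C2 and C9 stand, and N6 and C3, towards the reactant end of the stretch? The point at 25% of the stretch of the path in which the bonds change has an electronic energy at B3LYP-D3(BJ)/def2-SVP in the gas phase of 7.2 kcal/mol above the complex of the two partners, with 2.58 Å for C2-C9 (bond order 0.13), 2.47 Å for N6-C3 (0.16).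

Where does the transition state lie? The transition state lies at 35% of the stretch of the path in which the bonds change.

How high is that saddle point? The calculation gives a 7.7 kcal/mol barrier above the complex of the two partners, in electronic energy at B3LYP-D3(BJ)/def2-SVP in the gas phase, and beside it an 11.0 kcal/mol barrier above the complex of the two partners, in electronic energy at ωB97M-V/def2-TZVP//B3LYP-D3(BJ)/def2-SVP in the gas phase.

How far have the two new bonds come at that saddle point? At the transition state the two forming bonds stand, on average, at 23% of their change in bond order; under 40% counts as early and over 60% as late, so it is early; the per cent of the stretch measures something else, the place on the way. The path has a single stage.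

Where do C2 and C9, and N6 and C3, stand beyond the saddle point? The point at 74% of the stretch of the path in which the bonds change has an electronic energy at B3LYP-D3(BJ)/def2-SVP in the gas phase of 11.6 kcal/mol below the complex of the two partners, with 2.01 Å for C2-C9 (bond order 0.65), 1.76 Å for N6-C3 (0.80).

The point at 74% of that stretch is not the path's end: its energy stands 45.3 kcal/mol above the minimum at the product end of the path. The step comes out at a -56.9 kcal/mol reaction energy between the minima at the two ends of the path, in electronic energy at B3LYP-D3(BJ)/def2-SVP in the gas phase.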